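Let us start with what is on the board: `CC[c:6]1o[cH:2][cH:3][cH:5]1` and `Clc1ccccc1[CH:8]=[O:7]`. In the furan the ethyl group sits on C6, next to the ring oxygen, and C2, the other carbon bonded to that oxygen, carries only a hydrogen. C3 and C5 complete the ring between them. In the aldehyde C8 bears the chlorophenyl ring and a hydrogen, and O7 is joined to C8 alone. The furan offers C2 and C6 as its two ends, the aldehyde offers C8 and O7, and we can pair them in two ways. On the ortho paths C6-C8 and C2-O7 form, as in `CC[c:6]1o[cH:2][cH:3][cH:5]1.Clc1ccccc1[CH:8]=[O:7]>>CC[C@:6]12O[C@H:2]([CH:3]=[CH:5]1)[O:7][C@@H:8]2c1ccccc1Cl`. On the meta paths C2-C8 and C6-O7 form, as in `CC[c:6]1o[cH:2][cH:3][cH:5]1.Clc1ccccc1[CH:8]=[O:7]>>CC[C@@:6]12O[C@@H:2]([CH:3]=[CH:5]1)[C@@H:8](c1ccccc1Cl)[O:7]2`. Each pairing goes by two names, endo and exo, and that gives us four paths from the same two molecules. On all four, C8-O7 drops to a single bond and C3-C5 gains double-bond character. The reacting atoms form a ring of six atoms at each transition state.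

What would one expect from these structures alone? The forecaster reasoned that the filled orbital of the furan would meet the empty orbital of the carbonyl. It thought that the carbon-carbon bond to C8 would be the first and strongest to form. The forecaster reasoned that C2 should be the most nucleophilic furan carbon and that the ethyl group should support positive character on C6. The forecaster judged that the ortho paths would join the aryl-bearing C8 to the ethyl-bearing C6 in the wrong electronic pairing. The forecaster expected that contact between the chlorophenyl ring and C3-C5 would put each endo path below its exo partner. The forecaster expected that the exo ortho path would have the highest barrier and that both meta paths would lie well below both ortho paths.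

Here the level is ωB97M-V/def2-TZVP//B3LYP-D3(BJ)/def2-SVP in the gas phase, energies are told in electronic energy and a barrier is measured from the separated molecules, save where something else is named. On the ordering of the four paths, the blind forecast that the barriers would rise in the order the endo meta path, the exo meta path, the endo ortho path and the exo ortho path holds as far as the calculation tells them apart: in rising order of the barrier in electronic energy above the separated molecules at ωB97M-V/def2-TZVP//B3LYP-D3(BJ)/def2-SVP in the gas phase: the endo meta path, 18.9 kcal/mol, and the exo meta path, 19.4 kcal/mol, about the same; the endo ortho path, 22.2 kcal/mol, and the exo ortho path, 22.2 kcal/mol, about the same.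

Let us take the meta pair on its own. For these two, the barrier in electronic energy above the separated molecules at ωB97M-V/def2-TZVP//B3LYP-D3(BJ)/def2-SVP in the gas phase of the exo meta path and that of the endo meta path lie 0.5 kcal/mol apart, which counts as about the same. The endo meta path and the exo meta path lie too close to name a winner. Across the two pairings, the barrier in electronic energy above the separated molecules at ωB97M-V/def2-TZVP//B3LYP-D3(BJ)/def2-SVP in the gas phase of the endo ortho path lies 3.3 kcal/mol above that of the endo meta path.

What do the four saddle points look like? By bond order is meant the Wiberg bond order in the IAO basis, by charge the IAO charge, at B3LYP-D3(BJ)/def2-SVP. We begin with the endo meta path: C2-C8 has covered 64% of the way to its product bond order at the transition state of the endo meta path, and C6-O7 has covered 43% of the way to its product bond order. At the transition state of the endo meta path, C6-O7 is less advanced than C2-C8. The exo meta path comes next: C2-C8 has covered 64% of the way to its product bond order at the transition state of the exo meta path, and C6-O7 has covered 43% of the way to its product bond order. Over on the endo ortho path, C6-C8 has covered 59% of the way to its product bond order at the transition state of the endo ortho path, and C2-O7 has covered 49% of the way to its product bond order. The exo ortho path completes the set: C6-C8 has covered 59% of the way to its product bond order at the transition state of the exo ortho path, and C2-O7 has covered 51% of the way to its product bond order. The transition state is central in all four paths.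

All four paths carry the carbonyl oxygen into a new bond, and we can compare that atom across them. In rising order of the charge on O7 at the transition state: the endo meta path, -0.50 e, and the exo meta path, -0.50 e, about the same; the endo ortho path, -0.46 e, and the exo ortho path, -0.46 e, about the same. Does the charge on O7 go along with the barrier here?

Among the four paths, in every pair that differs in both, the lower barrier in electronic energy above the separated molecules at ωB97M-V/def2-TZVP//B3LYP-D3(BJ)/def2-SVP in the gas phase goes with the more negative charge on O7 at the transition state.

Now the reaction energies. The meta products are drawn as `CC[C@]12C=C[C@H](O1)[C@@H](c1ccccc1Cl)O2` and `CC[C@]12C=C[C@H](O1)[C@H](c1ccccc1Cl)O2`, the ortho products as `CC[C@]12C=C[C@H](O[C@@H]1c1ccccc1Cl)O2` and `CC[C@]12C=C[C@H](O[C@H]1c1ccccc1Cl)O2`. In rising order of the reaction energy in electronic energy between the separate, relaxed molecules of the two sides at ωB97M-V/def2-TZVP//B3LYP-D3(BJ)/def2-SVP in the gas phase: the endo meta path, -1.3 kcal/mol, and the exo meta path, -1.3 kcal/mol, about the same; the exo ortho path, 0.4 kcal/mol, and the endo ortho path, 1.1 kcal/mol, about the same. Does the reaction energy go along with the barrier here?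

Among the four paths, in every pair that differs in both, the lower barrier in electronic energy above the separated molecules at ωB97M-V/def2-TZVP//B3LYP-D3(BJ)/def2-SVP in the gas phase goes with the lower reaction energy between the separate, relaxed molecules of the two sides.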